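`[H]/N=[CH:5]/[CH2:3][C:6](C(C)(C)O)=[O:7]`

Let us draw the ring of atoms in which the bonds change: C5, C3, C6 and O7, the four reacting atoms that close up at the saddle point. The starting molecule is `[H]/N=[CH:5]/[CH2:3][C:6](C(C)(C)O)=[O:7]`. In it the imine carbon C5 hangs on the methylene carbon C3, C3 is bonded to the carbonyl carbon C6, and C6 carries O7 as well as the carbon with two methyl groups and a hydroxyl group. The product is `[H]/N=[CH:5]/[O:7][C:6](C(C)(C)O)=[CH2:3]`. Here C5 sits on oxygen, and C3 has become a terminal methylene end.

We read the changes off the two drawings. C5-O7 forms. C5-C3 breaks. C6-C3 rises to a double bond, and C6-O7 drops to a single bond. The imine carbon, with its nitrogen, moves from carbon to oxygen across the carbonyl group, and everything else in the molecule keeps its bonds as drawn.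

What do we want to know? How high is the saddle point above the reactant? Where does the product lie against the reactant? And how does each answer depend on the level at which we ask? We need a convention at this point: barriers are counted from the minimum at the reactant end of the path; unless something else is named they are given in electronic energy, in the gas phase, at B3LYP-D3(BJ)/def2-SVP. The saddle point and the minima on both sides of it were optimised at that level, and every other level we write on the board is a single point on those structures.

We start with the geometry's own level, where the climb comes out as a barrier of 70.2 kcal/mol in electronic energy above the minimum at the reactant end of the path at B3LYP-D3(BJ)/def2-SVP in the gas phase. For the other end of the path the calculation gives a reaction energy in electronic energy between the minima at the two ends of the path at B3LYP-D3(BJ)/def2-SVP in the gas phase that comes to 11.7 kcal/mol.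

We go on to the closest relative among the names on the board. There we have a barrier of 70.3 kcal/mol in electronic energy above the minimum at the reactant end of the path at B3LYP/def2-SVP//B3LYP-D3(BJ)/def2-SVP in the gas phase. Put as a shift, at B3LYP-D3(BJ)/def2-SVP, in electronic energy, the D3(BJ) dispersion term moves the barrier, counted from the minimum at the reactant end of the path, by 0.1 kcal/mol, which counts as about the same.

Now the next name on the board, with its own basis set. We find a barrier of 71.9 kcal/mol in electronic energy above the minimum at the reactant end of the path at M06-2X/def2-TZVP//B3LYP-D3(BJ)/def2-SVP in the gas phase. Against the geometry's own level, in electronic energy in the gas phase, the change from B3LYP-D3(BJ)/def2-SVP to M06-2X/def2-TZVP//B3LYP-D3(BJ)/def2-SVP raises the barrier, counted from the minimum at the reactant end of the path, by 1.8 kcal/mol. The product end has a reaction energy in electronic energy between the minima at the two ends of the path at M06-2X/def2-TZVP//B3LYP-D3(BJ)/def2-SVP in the gas phase that comes to 10.2 kcal/mol.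

One level remains. Its answer for the product end is a reaction energy in electronic energy between the minima at the two ends of the path at ωB97M-V/def2-TZVP//B3LYP-D3(BJ)/def2-SVP in the gas phase that comes to 12.4 kcal/mol. For the saddle point we write down a barrier of 71.2 kcal/mol in electronic energy above the minimum at the reactant end of the path at ωB97M-V/def2-TZVP//B3LYP-D3(BJ)/def2-SVP in the gas phase. As for the shift, in electronic energy in the gas phase, the change from B3LYP-D3(BJ)/def2-SVP to ωB97M-V/def2-TZVP//B3LYP-D3(BJ)/def2-SVP raises the barrier, counted from the minimum at the reactant end of the path, by 1.1 kcal/mol.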